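In the reaction `CCC[C@H](CC)NC(=O)[C@@H](CC(=O)O)NC(=O)c1ccc(-[c:3]2[n:1][n:7][c:9](C)[n:11][n:2]2)cc1.C1C[CH:5]=[CH:4]1>>CCC[C@H](CC)NC(=O)[C@@H](CC(=O)O)NC(=O)c1ccc([C@@:3]23[N:1]=[N:7][C@@:9](C)([N:11]=[N:2]2)[C@H:5]2CC[C@@H:4]32)cc1`, C3 of the substrate carries an aryl ring with the amide chain para to it, and C9 carries a methyl group. C4 and C5 are the alkene carbons of the cyclobutene, each bonded to a hydrogen and a ring methylene. The ring of the substrate holds six atoms, four of them nitrogen. The new bonds are C3-C4 and C9-C5. C4-C5 becomes single, as do C3-N1, C3-N2, N7-C9 and C9-N11, and N1-N7 and N11-N2 rise to double bonds.

This is a cycloaddition of an alkene to a tetrazine, as far as the bicycle that still holds nitrogen.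

The forecaster judged the cyclobutene a fairly good partner for the tetrazine. It reasoned that the weakly donating methyl group and the modestly withdrawing aryl group would leave the ring only moderately reactive. It expected attraction between the partners in the gas phase to lower the barrier somewhat. The forecaster reasoned that bonding should run slightly ahead at C9, the less encumbered carbon. It argued that the aryl ring on C3 would stabilize the electron density and spin pushed onto that carbon. It expected lost conjugation with the aryl group to hold the C3-C4 bond back. Both energies and geometries were obtained with OrbMol v2, a neural network potential. The potential imitates ωB97M-V/def2-TZVPD. A small network taught on like steps at the potential's target DFT level corrected geometries and energies alike.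

How far apart do the reacting carbons stand at the saddle point? The computed structure shows C3-C4 of length 2.17 Å and C9-C5 at 2.12 Å in the transition state. The guess of 2.27 Å for C3-C4 was 0.10 Å too long. At the methyl-bearing carbon, the forecast of 2.17 Å for C9-C5 came out 0.05 Å too long. The new bonds of the product appear as C3-C4 at 1.55 Å in the path's last minimum and C9-C5 at 1.54 Å at the end of the path.

Bond orders (Wiberg) and charges come from GFN2-xTB. The forming bonds show C3-C4 with a bond order of 0.28 in the transition state and C9-C5 with a bond order of 0.31, beside C4-C5 with a bond order of 1.52. The ring bonds at the aryl-bearing carbon show C3-N1 with a bond order of 1.22 and C3-N2 with a bond order of 1.24. Those at the methyl-bearing carbon show N7-C9 with a bond order of 1.23 and C9-N11 with a bond order of 1.24. The two nitrogen-nitrogen bonds appear as N1-N7 with a bond order of 1.55 and N11-N2 with a bond order of 1.54.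

Which partner gives electrons? The cyclobutene has given up electron density at the saddle point, and the substrate has taken up electron density at the saddle point.

How high is the step? Gas-phase electronic energy is meant, measured from the isolated molecules. The computation yields an activation barrier of 9.0 kcal/mol. The blind guess of 12.0 kcal/mol for the barrier ended up 3.0 kcal/mol too high. The step closes with a reaction energy of -29.3 kcal/mol between the separated, relaxed molecules of both sides. The path started from a single initial conformer.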